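What sits on the reacting atoms can be read from the drawing: `CN1CC[N:5]([C@@H](C(=O)NC2CCCCC2)CC(c2ccc(cc2)C(C)C)=O)CC1.C[CH2:4][Br:8]>>c1(ccc(cc1)C(=O)C[C@@H]([N+:5]1([CH2:4]C)CCN(C)CC1)C(NC1CCCCC1)=O)C(C)C.[Br-:8]`. N5 is a ring nitrogen with three carbon neighbours. Two of them belong to the ring. The third bears an amide group with a cyclohexyl group on its nitrogen, and a methylene joined to a ketone carbonyl on an isopropyl-substituted benzene ring. C4 is a methylene carrying a methyl group and Br8.

Which bonds change? N5-C4 forms and C4-Br8 breaks. In the product N5 bears a positive formal charge and Br8 is a bromide anion. What happens here is a halide displacement at carbon by a tertiary amine.

What would one expect from the structures alone? The forecaster reasoned that two neutral partners would become a pair of opposite charges, and that the transition state would have to carry that separation unaided. It thought the carbonyl groups near N5 would reduce its nucleophilicity slightly. The forecaster expected the amide hydrogen and the polar carbonyl groups to help stabilise the developing charges. It expected the carbon-bromine bond to be stretched at the transition state. N5-C4 should stay longer than a finished bond there.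

How long are the two bonds at the transition state? The optimised structure has 2.05 Å for N5-C4 and 2.54 Å for C4-Br8 in the transition structure. The guess of 2.08 Å for N5-C4 was 0.03 Å too long. For the breaking bond, the guess of 2.55 Å for C4-Br8 lay 0.01 Å too long. For scale, the computation gives a C4-Br8 separation of 1.96 Å at the start of the path, and N5-C4 measuring 1.52 Å at the product end of the path.

How much bonding do the two contacts carry at the transition state? In what comes next, Wiberg bond orders and charges are those of GFN2-xTB. The optimised structure carries a bond order of 0.34 for N5-C4 at the saddle and a bond order of 0.52 for C4-Br8.

Which partner gives up charge? The substrate has given up charge at the saddle point, and the bromoethane has taken up charge at the transition state.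

How high is the barrier? The geometries and energies come from OrbMol v2 (a neural network potential). The measure is gas-phase free energy (low modes treated after Grimme, 1 atm and 298 K), from the partners' complex, except where stated. The computation yields a 30.5 kcal/mol barrier. On that height, the blind forecast of 28.0 kcal/mol for the barrier turned out 2.5 kcal/mol too low. The path was followed from one initial conformer. The potential mimics ωB97M-V with def2-TZVPD.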